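The step is drawn as `O=C(Nc1ccc(C(C)(C)C)cc1)[C@@H]1[C@H]2O[C@@H]([C@H]1[C:2]([O-:5])=O)CC2.C(=C)[CH2:9][Br:1]>>O=[C:2]([C@@H]1[C@@H]2O[C@@H](CC2)[C@H]1C(Nc1ccc(cc1)C(C)(C)C)=O)[O:5][CH2:9]C=C.[Br-:1]`. On the left, O5 is a carboxylate oxygen bearing the formal negative charge. Its carbon, C2, is bonded to a ring carbon of an oxygen-bridged bicyclic skeleton, and the neighbouring ring carbon carries an amide group whose nitrogen bears a tert-butylphenyl group. In the allyl bromide, C9 is a methylene carbon bonded to Br1 and to the vinyl group. On the right, O5-C9 forms and C9-Br1 breaks, which gives the allyl ester and bromide. What happens here is a displacement of halide from an alkyl halide by a carboxylate.

How high is the barrier of this step, and does that question have one numerical answer? What changes with the kind of energy, and what changes with the zero of the count?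

For a first value, barriers count from the separate molecules, in gas-phase electronic energy, unless noted. A neural network potential named OrbMol v2 supplied both energies and geometries. This step has a barrier of 3.5 kcal/mol, in electronic energy, above the isolated molecules. A single initial conformer lies behind the barrier.

The kind of energy comes next. In free energy (low modes treated after Grimme, at 298 K and 1 atm), the barrier from the separated molecules lies 13.7 kcal/mol above its value in electronic energy. The treatment of low modes after Grimme gives each vibration an entropy between that of a harmonic oscillator and that of a free rotor, nearer the rotor the softer the vibration, while zero-point energy and enthalpy stay harmonic. The step then has a barrier of 17.2 kcal/mol, in free energy, above the separated molecules.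

From where is the barrier counted? For two partners, the choice of zero is a question of its own. The electronic barrier is 11.8 kcal/mol higher from the complex of the two partners than from the separate molecules. The same saddle point carries a barrier of 15.3 kcal/mol, in electronic energy, above the two partners' complex. Its counterpart is a barrier of 16.1 kcal/mol, in free energy, above the complex of the two partners. The potential was built to copy ωB97M-V/def2-TZVPD.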